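`[cH:2]1cc(C(=O)O)c[c:4]([c:1]1-[n:3]1[c:5]2c(ccc[cH:9]2)c([n:6]1)Oc1c(Cl)cccc1Cl)[F:8]`

I start with the rings. On one side sits a benzoic acid ring. On the other sits a fused bicyclic, a five-membered ring sharing an edge with a benzene ring. A single bond, N3-C1, joins ring carbon C1 to ring nitrogen N3. The five-membered ring also carries a dichlorophenoxy group on the carbon bonded to N6. Here is the molecule: `[cH:2]1cc(C(=O)O)c[c:4]([c:1]1-[n:3]1[c:5]2c(ccc[cH:9]2)c([n:6]1)Oc1c(Cl)cccc1Cl)[F:8]`. The bond N3-C1 is the one that moves. The step is a rotation around the bond between two aromatic rings, through the flat form. Of the four atoms beside the axis, C4 bears a fluorine, C2 bears a hydrogen, C5 belongs to a fused ring and N6 is bare. Going through the plane brings C5 past C2 and N6 past C4. A second flat form, C5 beside C4, was left out.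

The forecaster took this passage to be the unfavourable one of the two flat arrangements, with H2 pushed into H9 across a tight, bay-like gap and F8 held against the lone pair of N6. Neither contact was offset by an attraction, whereas the opposite flat form offered a weak pull between a ring hydrogen and nitrogen, and this suggested a starting minimum with F8 on the H9 side. Conjugation between the rings seemed to favour flatness only modestly, as the nitrogen lone pair was committed to the aromatic system. The clash between fluorine and H9 was therefore expected to hold the rings clearly twisted. The remote dichlorophenoxy and acid groups were thought to play almost no part. The barrier was judged small but clearly larger than for an unsubstituted aryl ring, as the hydrogen clash and the fluorine–nitrogen repulsion added together.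

Now I open the calculation. OrbMol v2 (a neural network potential) supplied coordinates and energies. How far does the turn carry the rings? The angle between the two ring planes moves from about 50° through 0° at the top to about 50°. For the twist at the start the guess was 42°, about 8° too narrow. I check both edges next. At the top, where C5 meets C2, H9···H2 is down to 1.75 Å. On the edge where N6 faces C4, the closest contact at the top is N6···F8 at 2.54 Å. N3-C1 stays at 1.40 Å throughout. The potential mimics ωB97M-V in def2-TZVPD. What does the passage cost? The scale is gas-phase electronic energy, from the first minimum, unless said otherwise. I find a saddle point 5.4 kcal/mol above the start in electronic energy. The barrier comes from one initial conformer. For the barrier in electronic energy the guess came to 4.0 kcal/mol, 1.4 kcal/mol too low. I also get a barrier of 6.0 kcal/mol in free energy at 298 K, Grimme's treatment of low modes. Last, I compare the two ends. The end minus the start is 0.0 kcal/mol in electronic energy, too little to call one the lower.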